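Begin with what the forecaster could see, and what not. It saw the drawn reaction, `OC[C@@H:9]1[CH2:2][O:7][CH2:1][CH2:6]1>>[CH2:1]=[CH2:6].OC[CH2:9][CH:2]=[O:7]`, and the list of bonds that change; it saw no number of the calculation. You can read the same things off the drawing. The reactant `OC[C@H:9]1[CH2:6][CH2:1][O:7][CH2:2]1` is a five-membered ring holding O7, with a hydroxymethyl group on C9. The products are `C=C` and `O=CCCO`.

Which bonds change? C1-O7 breaks. C9-C6 breaks. C2-H2 breaks, and C9-H2 forms. In the products O7-C2 rises to a double bond, and C6-C1 rises to a double bond too. Six reacting atoms form a ring at the transition state.

How did the forecaster get from there to a barrier? The forecaster reasoned that H2 shifts between two neighbouring ring carbons, and it thought such a tight shift costly. It reasoned that three single bonds should weaken before the two new double bonds and the new bond to hydrogen could pay anything back. From this it expected a barrier above ordinary pericyclic values. It expected the opening of the ring and the hydroxymethyl group on C9 to bring only slight relief.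

And the geometry? The forecaster thought the carbon-oxygen bond polar and the coming carbonyl strong, so it expected C1-O7 to be stretched a good deal. The forecaster argued that the carbon-carbon bond should give up less on stretching until the alkene matures, so it expected C9-C6 to be the longer of the two. On the look of the transition state, the forecaster judged the products to lie only moderately above the reactant. It also thought that the reorganisation of three bonds should be largely done before the new double bonds appear. Weighing the two, it expected a central transition state.

Now to what was found.

The saddle point and the energies at ωB97X-D3/def2-TZVP are those of the data set of Grambow, Pattanaik and Green: enthalpies in the gas phase, each side as the set optimised it, the molecules of a side together as one complex. The set checked that the motion of the imaginary mode fits the bonds that change and reports no path followed down from the saddle point. Bond orders (Wiberg, IAO basis) and IAO charges are ours, at B3LYP-D3(BJ)/def2-SVP on the set's geometries, as is any energy named at that level.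

Look at the geometry of the saddle point. The calculation gives C9-H2 at 1.58 Å and C2-H2 at 1.21 Å and C1-O7 at 2.23 Å and C9-C6 at 2.25 Å at the transition state. For the two ring bonds you have, as the other picture, C1-O7 at 1.42 Å in the reactant and C9-C6 at 1.53 Å. What do the bond orders say about the hydrogen? The calculation gives a C2-H2 bond order of 0.60 at the transition state and a C9-H2 bond order of 0.24. On the ring bonds against the old bond to hydrogen: C1-O7 is further along than C2-H2 at the transition state, and C9-C6 is further along than C2-H2 at the transition state. On the shares of change: C1-O7 has made 72% of its change in bond order at the transition state, and C9-C6 has made 67% of its change in bond order. For the hydrogen, C2-H2 has made 36% of its change in bond order, and C9-H2 has made 26% of its change in bond order. Across all four, the four forming and breaking bonds have made 50% of their change in bond order on average.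

How high is the saddle point? The calculation gives a barrier above the reactant that comes to 90.1 kcal/mol. For the step as a whole it gives a reaction energy of 20.1 kcal/mol. For the way back it gives a reverse barrier of 70.0 kcal/mol above the products' complex.

Now the verdicts, item by item. On the carbon-oxygen bond: the blind forecast of 2.05 Å for C1-O7 at the transition state is 0.18 Å shorter than the calculated value. On the carbon-carbon bond: the forecast of 2.20 Å for C9-C6 is 0.05 Å shorter than the calculated value and counts as a hit. On the look of the saddle point: the blind forecast that the transition state would be central holds: the saddle point is central. On the height: the blind forecast of 74.0 kcal/mol for the barrier lies 16.1 kcal/mol under the calculated value.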